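Two bonds have to be made in `CC(C)/[CH:6]=[S+:4]/[O-:7].C[C:9](C)=[CH:3]C(F)(F)F>>CC(C)[C@H:6]1[S:4][O:7][C@H:3](C(F)(F)F)[C:9]1(C)C`: C6-C9 and O7-C3. On the drawn structures, C6-S4 drops to a single bond, and C9-C3 drops to a single bond in the same step. The step drawn here, read from left to right, is a 1,3-dipolar cycloaddition of a sulfine (a thiocarbonyl oxide) to an alkene.

The substituents can be read off directly. C6 carries the isopropyl group and a hydrogen, C9 carries two methyl groups, and C3 carries the trifluoromethyl group and a hydrogen. On the left, S4 bears a formal positive charge and O7 a formal negative one; on the right, neither bears a formal charge. The drawn product contains a ring of five atoms, running C6, S4, O7, C3, C9.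

The saddle point and the minima on both sides were optimised at B3LYP-D3(BJ)/def2-SVP in the gas phase. At that saddle point the reacting atoms form a ring of five atoms, and its shape is exo. Every other level taken up here is a single point on those same structures. What does a change of level do to the barrier of this one saddle point? Which way does each shift go, and by how much? What barrier stands at each level, and what reaction energy? Energies are given in electronic energy at B3LYP-D3(BJ)/def2-SVP in the gas phase, unless something else is named, and a barrier is counted from the separated molecules.

Begin with the two levels that share a basis set, taking first the one whose name carries no correction term. Set against B3LYP-D3(BJ)/def2-SVP, B3LYP/6-31G(d)//B3LYP-D3(BJ)/def2-SVP raises the barrier, counted from the separated molecules, by 13.4 kcal/mol, both in electronic energy in the gas phase. Its partner, whose name carries the correction term, comes next: set against B3LYP-D3(BJ)/def2-SVP, B3LYP-D3(BJ)/6-31G(d)//B3LYP-D3(BJ)/def2-SVP moves the barrier, counted from the separated molecules, by 1.0 kcal/mol, which counts as about the same, both in electronic energy in the gas phase. Three further levels remain, each with a name of its own. For the first of them, set against B3LYP-D3(BJ)/def2-SVP, M06-2X/6-311+G(d,p)//B3LYP-D3(BJ)/def2-SVP raises the barrier, counted from the separated molecules, by 5.3 kcal/mol, both in electronic energy in the gas phase. For the second, set against B3LYP-D3(BJ)/def2-SVP, ωB97M-V/def2-TZVP//B3LYP-D3(BJ)/def2-SVP raises the barrier, counted from the separated molecules, by 12.8 kcal/mol, both in electronic energy in the gas phase. The third closes the round: set against B3LYP-D3(BJ)/def2-SVP, ωB97X-D/def2-SVP//B3LYP-D3(BJ)/def2-SVP raises the barrier, counted from the separated molecules, by 5.1 kcal/mol, both in electronic energy in the gas phase.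

Now the barriers themselves, in the same order, behind the value at the geometry's own level. Keeping the structures of the saddle point and of the minima on both sides as B3LYP-D3(BJ)/def2-SVP gave them, the barrier in electronic energy above the separated molecules in the gas phase is 10.7 kcal/mol at B3LYP-D3(BJ)/def2-SVP, 24.1 kcal/mol at B3LYP/6-31G(d), 11.7 kcal/mol at B3LYP-D3(BJ)/6-31G(d), 16.0 kcal/mol at M06-2X/6-311+G(d,p), 23.5 kcal/mol at ωB97M-V/def2-TZVP and 15.8 kcal/mol at ωB97X-D/def2-SVP.

The other end of the path is the ring `CC(C)[C@H]1SO[C@H](C(F)(F)F)C1(C)C`, set against the separated `CC(C)/C=[S+]/[O-]` and `CC(C)=CC(F)(F)F`. The geometry's own level comes first, with a reaction energy of -39.7 kcal/mol in electronic energy between the separate, relaxed molecules of the two sides at B3LYP-D3(BJ)/def2-SVP in the gas phase. The pair sharing a basis set gives a reaction energy of -25.7 kcal/mol in electronic energy between the separate, relaxed molecules of the two sides at B3LYP/6-31G(d)//B3LYP-D3(BJ)/def2-SVP in the gas phase and then a reaction energy of -37.9 kcal/mol in electronic energy between the separate, relaxed molecules of the two sides at B3LYP-D3(BJ)/6-31G(d)//B3LYP-D3(BJ)/def2-SVP in the gas phase. Next the calculation has a reaction energy of -43.0 kcal/mol in electronic energy between the separate, relaxed molecules of the two sides at M06-2X/6-311+G(d,p)//B3LYP-D3(BJ)/def2-SVP in the gas phase. The round closes with a reaction energy of -30.6 kcal/mol in electronic energy between the separate, relaxed molecules of the two sides at ωB97M-V/def2-TZVP//B3LYP-D3(BJ)/def2-SVP in the gas phase and then a reaction energy of -45.3 kcal/mol in electronic energy between the separate, relaxed molecules of the two sides at ωB97X-D/def2-SVP//B3LYP-D3(BJ)/def2-SVP in the gas phase.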